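Start with the ring in which the bonds change, six reacting atoms at the saddle point of this reaction: `COc1ccccc1[C:5]([O:9][CH2:2][CH:8]=[CH2:7])=[CH2:6]>>COc1ccccc1[C:5](=[O:9])[CH2:6][CH2:7][CH:8]=[CH2:2]`. Walk round that ring with me: C5, C6, C7, C8, C2, O9, and back to C5. Which bonds must change? Compare the two sides and you can read it off. C6-C7 forms and O9-C2 breaks. C5-O9 rises to a double bond, and so does C2-C8. C6-C5 drops to a single bond, and so does C8-C7. The benzene ring with its methoxy group stays on C5 on both sides.

The step drawn here, read from left to right, is a Claisen-type [3,3]-sigmatropic rearrangement of an allyl vinyl or allyl aryl ether, sulfide or amine.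

At the saddle point, the ring is a chair. That saddle point and the minima on both sides were optimised at B3LYP-D3(BJ)/def2-SVP, and every other level you meet today is a single point on those same geometries. Two questions are open. How high is the barrier, and how far does the number differ from level to level?

Let us fix our convention: what follows is electronic energy at B3LYP-D3(BJ)/def2-SVP in the gas phase, with each barrier counted from the reactant at its lowest located minimum, wherever nothing else is named. For this rearrangement the calculation finds a 23.6 kcal/mol barrier in electronic energy above the reactant at its lowest located minimum at B3LYP-D3(BJ)/def2-SVP in the gas phase. The step as a whole comes out with a reaction energy of -21.8 kcal/mol in electronic energy between the reactant and the product, each at its lowest located minimum at B3LYP-D3(BJ)/def2-SVP in the gas phase.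

Now take away the dispersion term and keep the basis set. What do you get? You get a 27.5 kcal/mol barrier in electronic energy above the reactant at its lowest located minimum at B3LYP/def2-SVP//B3LYP-D3(BJ)/def2-SVP in the gas phase. Beside it stands a reaction energy of -21.5 kcal/mol in electronic energy between the reactant and the product, each at its lowest located minimum at B3LYP/def2-SVP//B3LYP-D3(BJ)/def2-SVP in the gas phase. Put as a shift, at B3LYP-D3(BJ)/def2-SVP, in electronic energy, the D3(BJ) dispersion term lowers the barrier, counted from the reactant at its lowest located minimum, by 3.9 kcal/mol.

Next, restore the dispersion term and swap the basis set. The saddle point now lies at a 22.7 kcal/mol barrier in electronic energy above the reactant at its lowest located minimum at B3LYP-D3(BJ)/def2-TZVP//B3LYP-D3(BJ)/def2-SVP in the gas phase. For the whole step you read a reaction energy of -21.0 kcal/mol in electronic energy between the reactant and the product, each at its lowest located minimum at B3LYP-D3(BJ)/def2-TZVP//B3LYP-D3(BJ)/def2-SVP in the gas phase. From B3LYP-D3(BJ)/def2-SVP to B3LYP-D3(BJ)/def2-TZVP//B3LYP-D3(BJ)/def2-SVP the barrier, counted from the reactant at its lowest located minimum, moves by 0.9 kcal/mol: the two values count as about the same; both barriers are in electronic energy in the gas phase.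

What about another functional on the original basis set? Here the calculation arrives at a 25.9 kcal/mol barrier in electronic energy above the reactant at its lowest located minimum at PBE0-D3(BJ)/def2-SVP//B3LYP-D3(BJ)/def2-SVP in the gas phase. The two ends of the step are separated by a reaction energy of -22.9 kcal/mol in electronic energy between the reactant and the product, each at its lowest located minimum at PBE0-D3(BJ)/def2-SVP//B3LYP-D3(BJ)/def2-SVP in the gas phase. From B3LYP-D3(BJ)/def2-SVP to PBE0-D3(BJ)/def2-SVP//B3LYP-D3(BJ)/def2-SVP the barrier, counted from the reactant at its lowest located minimum, rises by 2.3 kcal/mol; both barriers are in electronic energy in the gas phase.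

A third functional remains, and it comes with two basis sets. Take the Pople-type one to begin with, which yields a 27.8 kcal/mol barrier in electronic energy above the reactant at its lowest located minimum at ωB97X-D/6-311+G(d,p)//B3LYP-D3(BJ)/def2-SVP in the gas phase. Its partner for the whole step is a reaction energy of -23.9 kcal/mol in electronic energy between the reactant and the product, each at its lowest located minimum at ωB97X-D/6-311+G(d,p)//B3LYP-D3(BJ)/def2-SVP in the gas phase. From B3LYP-D3(BJ)/def2-SVP to ωB97X-D/6-311+G(d,p)//B3LYP-D3(BJ)/def2-SVP the barrier, counted from the reactant at its lowest located minimum, rises by 4.2 kcal/mol; both barriers are in electronic energy in the gas phase.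

Then comes the last level on our list, with a 29.0 kcal/mol barrier in electronic energy above the reactant at its lowest located minimum at ωB97X-D/def2-TZVP//B3LYP-D3(BJ)/def2-SVP in the gas phase. For the step as a whole, it has a reaction energy of -22.6 kcal/mol in electronic energy between the reactant and the product, each at its lowest located minimum at ωB97X-D/def2-TZVP//B3LYP-D3(BJ)/def2-SVP in the gas phase. From B3LYP-D3(BJ)/def2-SVP to ωB97X-D/def2-TZVP//B3LYP-D3(BJ)/def2-SVP the barrier, counted from the reactant at its lowest located minimum, rises by 5.4 kcal/mol; both barriers are in electronic energy in the gas phase.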